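In `COC(=O)[C:2]#[N+:5][S-:1].COC(=O)[C:8]#[C:4]C(F)(F)F>>COC(=O)[c:2]1[n:5][s:1][c:4](C(F)(F)F)[c:8]1C(=O)OC`, the two new bonds are C2-C8 and S1-C4, the triple bonds C2-N5 and C8-C4 become ring bonds of the product, and no bond breaks. All of this happens between two molecules. The three-atom component is `COC(=O)[C:2]#[N+:5][S-:1]`: carbon C2 carries a methyl ester group and is triple-bonded to nitrogen N5, which in turn is singly bonded to the terminal sulfur S1. As drawn, N5 bears a positive formal charge and S1 a negative one, and S1 carries no other substituent. The two-carbon component is `COC(=O)[C:8]#[C:4]C(F)(F)F`, an alkyne with two different groups on its triple bond: C8 carries a methyl ester group of its own and C4 a trifluoromethyl group. Each of the reacting carbons C2, C8 and C4 therefore bears exactly one substituent, and the alkyne carries no hydrogen. The product is `COC(=O)[c:2]1[n:5][s:1][c:4](C(F)(F)F)[c:8]1C(=O)OC`, a five-membered ring, an isothiazole. Going round this ring, the atoms run C2, N5, S1, C4, C8 and back to C2. Nitrogen and sulfur remain neighbours, as they were in the starting molecule, and in the ring both bear no substituent and no formal charge. The ester group of the sulfur-bearing molecule stays on C2 and the ester group of the alkyne stays on C8, so the two ester groups stand on neighbouring ring carbons. The trifluoromethyl group stays on C4, the ring carbon joined to S1. 39 reactions that we have computed ourselves make up a card of this reaction's class: each, as drawn, a 1,3-dipolar cycloaddition of a nitrile sulfide to an alkyne, each with a path that joins its two ends; all of them pair a nitrile sulfide with a disubstituted alkyne, and vary in the group on the nitrile sulfide's carbon and in the group on the beta carbon of the alkynoate; of this reaction the same holds, and the card was counted without it. A barrier counts from the separated molecules; all energies are electronic, at ωB97M-V/def2-TZVP//B3LYP-D3(BJ)/def2-SVP in the gas phase. The card's median barrier, 5.6 kcal/mol, serves as the estimate for this reaction; eight of ten of the card's barriers lie between 2.6 kcal/mol and 9.3 kcal/mol. With each member left out in turn, the median of the others misses its barrier by 2.5 kcal/mol on the mean and comes within two kcal/mol for 44% of them. Computed for this reaction itself, the barrier is 2.6 kcal/mol. Against the card's middle eight tenths this barrier lies at the span's lower edge. The estimate missed by 3.0 kcal/mol, too high; that is about as large as the card's mean error of 2.5 kcal/mol. At the saddle point, C2-C8: between 2.30 Å and 2.51 Å in eight of ten of the card's reactions, 2.41 Å in their median, which is the estimate, 2.42 Å in the calculation, 0.01 Å apart; S1-C4: between 2.61 Å and 2.88 Å in eight of ten of the card's reactions, 2.71 Å in their median, which is the estimate, 2.65 Å in the calculation, 0.06 Å apart. S1-C4 is the longer of the two forming bonds in the card's estimate and in the calculation alike. The saddle point is early, judged by how far the bond changes have come.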